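`CC/[CH:2]=[N+:3](/C)[CH2-:1].CS[C:9]#[C:6]C>>CC[C@H:2]1[N:3](C)[CH2:1][C:9](SC)=[C:6]1C`

`C[N+:3](=[CH2:2])[CH2-:1].CS[C:9]#[C:6]C>>CS[C:9]1=[C:6](C)[CH2:2][N:3](C)[CH2:1]1`

Taken from left to right as drawn, each of the two reactions is a 1,3-dipolar cycloaddition of an azomethine ylide to an alkyne.

The ethyl member and the hydrogen member have the same alkyne on the left-hand side, with the triple bond C6-C9, a methyl group on C6 and a methylthio group on C9. Its partner in each case is an azomethine ylide, a chain of the three atoms C1, N3 and C2 with a methyl group on N3. In this chain N3 carries the formal positive charge, C1 is a methylene end with the formal negative charge, and C2 is joined to N3 by a double bond. The right-hand side of each reaction holds one neutral molecule with a five-membered ring of C2, N3, C1, C9 and C6. Two bonds are new there, C2-C6 and C1-C9. C2-N3 drops to a single bond, C6-C9 is a double bond in place of the triple bond, and the formal charges on N3 and C1 are gone. The one group that is changed is on C2: the ethyl member has an ethyl group and one hydrogen there, the hydrogen member two hydrogens. On both sides this group stands directly on C2, one of the atoms whose bonds change.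

Reaction energies are ranked with their signs, the more negative being the lower, and not ranked at 1.0 kcal/mol or less apart; right-hand side less left-hand side, taken between the separate, relaxed molecules of the two sides: that is either member's reaction energy; the four reaction energies are electronic energies, computed for the gas phase; the same structures, those optimised at B3LYP-D3(BJ)/def2-SVP, are used at both levels.

Taken at M06-2X/def2-TZVP, the reaction energy is -80.5 kcal/mol in the ethyl member's case and -81.9 kcal/mol in the hydrogen member's, so that the hydrogen member lies 1.4 kcal/mol lower.

The ethyl member's reaction energy at ωB97M-V/def2-TZVP amounts to -86.4 kcal/mol, the hydrogen member's to -87.1 kcal/mol; neither is named as the lower, since 0.7 kcal/mol is too close to call.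

On paper, the hydrogen member's reaction forwards and the ethyl member's backwards add up to an exchange, whose energy is the hydrogen member's reaction energy less the ethyl member's.

The shifts from M06-2X/def2-TZVP to ωB97M-V/def2-TZVP are -5.9 kcal/mol (the ethyl member) and -5.2 kcal/mol (the hydrogen member); the difference reads -1.4 kcal/mol at M06-2X/def2-TZVP and -0.7 kcal/mol at ωB97M-V/def2-TZVP and so changes by 0.7 kcal/mol.

For 876 counted pairs from 582 reactions of the class, signs aside, the median is 5.6 kcal/mol for a reaction energy's shift and 0.4 kcal/mol for a difference's change, and 0.9 kcal/mol bounds the change in eight pairs out of ten; 762 pairs can be ranked at M06-2X/def2-TZVP, and at ωB97M-V/def2-TZVP the ranking is unchanged in 750, reversed in none and lost, as too close, in 12; this pair is one of the pairs counted for the class.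

Given a further pair from this class, the difference at M06-2X/def2-TZVP is kept as the estimate at ωB97M-V/def2-TZVP, with 0.9 kcal/mol either way covering eight cases out of ten; the ranking is kept in 750 of 762 ranked pairs; single reaction energies are shifted at least twice as much, 5.6 kcal/mol against 0.4 kcal/mol in the median; the 0.9 kcal/mol reflects how the differences scatter, not how accurate either level is.

This pair's own difference changes by 0.7 kcal/mol between the two settings, within the rule's 0.9 kcal/mol; the hydrogen member lies lower at M06-2X/def2-TZVP, while at ωB97M-V/def2-TZVP no lower member can be named.

How often such an estimate holds was counted on some computed cases of the class; for further cases it may hold less often.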